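`C/[N:5]=[N+:3](\C)[N-:7]C(=O)C(F)(F)F.N#CC[CH:6]=[CH2:2]>>C[N:5]1[N:3](C)[N:7](C(=O)C(F)(F)F)[C@H:6](CC#N)[CH2:2]1`

`C/[N:5]=[N+:3](\C)[N-:7]C(=O)C(F)(F)F.C[CH:6]=[CH2:2]>>C[N:5]1[N:3](C)[N:7](C(=O)C(F)(F)F)[C@@H:6](C)[CH2:2]1`

Taken from left to right as drawn, the one reaction is a 1,3-dipolar cycloaddition of an azimine to an alkene and so is the other.

Both the cyanomethyl member and the methyl member start from the same azimine, an open chain of three nitrogen atoms. In it, N5 bears a methyl group and is joined by a double bond to N3; N3 bears a second methyl group and the positive formal charge; N7 bears a trifluoroacetyl group and the negative formal charge. Each azimine meets an alkene with the double bond C2-C6, in which C2 is an unsubstituted methylene end and C6 bears one substituent. The right-hand side of each reaction is a single molecule, a saturated five-membered ring of three nitrogen atoms and two carbon atoms, with no formal charges. Read round the ring, the atoms run N5, N3, N7, C6, C2. Two bonds form in both members, N5-C2 and N7-C6. Two double bonds of the left-hand side are gone: N5-N3 drops to a single bond, and C2-C6 drops to a single bond. The one group that is changed stands on C6, an atom whose bonds change: a cyanomethyl group in the cyanomethyl member, a methyl group in the methyl member. On the left-hand side this group is attached to an alkene carbon; on the right-hand side it is attached to the ring carbon bonded to N7. In the cyanomethyl member, the cyano group stands one atom removed from C6, joined to it through a methylene.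

Both reaction energies are defined alike: the difference between the separate, relaxed molecules of the two sides, with the left-hand side subtracted; two reaction energies within 1.0 kcal/mol of each other are too close to call; otherwise the more negative one is named as the lower; structures are not part of the comparison: reactants and products are the gas-phase ones in both media; neither the kind of energy nor the level changes: each number is an electronic reaction energy at B3LYP-D3(BJ)/def2-SVP.

In the gas phase, -47.3 kcal/mol is computed as the reaction energy of the cyanomethyl member, -49.9 kcal/mol as that of the methyl member, so that the methyl member lies 2.6 kcal/mol lower.

In a conductor-like polarizable continuum model of toluene the reaction energy of the cyanomethyl member is -43.3 kcal/mol and that of the methyl member -46.2 kcal/mol; the methyl member's reaction energy is the lower of the two, by 2.9 kcal/mol.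

The difference, the methyl member's reaction energy less the cyanomethyl member's, is what a formal exchange would cost or give: the methyl member's reaction forwards together with the cyanomethyl member's backwards.

Putting the conductor-like model of toluene in place of the gas phase shifts the cyanomethyl member's reaction energy by +4.0 kcal/mol and the methyl member's by +3.7 kcal/mol; the difference between the two changes by 0.3 kcal/mol, from -2.6 kcal/mol to -2.9 kcal/mol.

For this class the count runs over 289 pairs, which draw on 214 reactions: by size, reaction energies shift by 3.3 kcal/mol in the median and differences change by 0.5 kcal/mol; eight in ten differences change by no more than 0.9 kcal/mol; a lower member is named in the gas phase in 224 pairs; in the conductor-like model of toluene that member stays lower in 207, gives way in none, and the call is too close in 17; this pair is part of that count.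

Given a further pair from this class, the difference in the conductor-like model of toluene can be put equal to the one in the gas phase, a rule that is off by 0.9 kcal/mol or less eight times out of ten; of the 224 ranked pairs the ranking survives in 207; single reaction energies are shifted at least twice as much, 3.3 kcal/mol against 0.5 kcal/mol in the median; the 0.9 kcal/mol reflects how the differences scatter, not how accurate the continuum model is.

Held against that rule, this pair's difference changes by 0.3 kcal/mol, within the rule's 0.9 kcal/mol; the ranking is the same both times: the methyl member lies lower in the gas phase and in the conductor-like model of toluene.

How often such an estimate holds was counted on some computed cases of the class; for further cases it may hold less often.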